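The reacting atoms of `CC1(C)Oc2cc3c(cc2C=C1)C=C(c1ccc(OC[CH:2]=[CH2:1])[c:5]c1O3)O>>C1C(Oc2c(C=1)cc1c(c2)Oc2[c:5]3c(OC[C@H:2]3[CH2:1])ccc2C(=C1)O)(C)C` can be read directly from the drawing. C5 is a ring carbon carrying the unpaired electron, and it stands between two oxygen-bearing ring carbons: one holds the ring ether oxygen and the other holds the allyloxy group. In that allyloxy group, C2 is the internal alkene carbon, joined to the methylene next to oxygen, and C1 is the terminal alkene carbon. The reaction is a five-membered ring closure by an aryl radical on an allyl group. One bond forms, C2-C5, and C1-C2 becomes single. In the product, C1 carries the unpaired electron.

The forecaster reasoned that the aryl radical was very reactive and that the closure was strongly exothermic. It reasoned that such a step should have an early transition state and a small intrinsic barrier. The forecaster expected the tether to hold the alkene close to the radical centre. It thought the main costs would be rotating the allyl group and bringing the alkene over the radical lobe. The forecaster expected a long forming bond at an early transition state, and it reasoned that the closing ring would keep that bond from being extremely long.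

How far apart are the two reacting carbons at the transition state? The optimised structure shows C2-C5 of length 2.37 Å at the transition state, with C1-C2 at 1.34 Å at the saddle. The forecast of 2.27 Å for C2-C5 ended up 0.10 Å too short. The minima on either side show C1-C2 of length 1.32 Å at the start of the path and C1-C2 measuring 1.48 Å at the product end of the path. The new bond comes to C2-C5 measuring 1.52 Å at the end of the path.

Now the energy of the step: barriers count from the starting minimum, in gas-phase electronic energy. Both geometries and energies were produced by OrbMol v2 (a neural network potential). The computation returns a barrier of 1.7 kcal/mol. The blind forecast of 6.0 kcal/mol for the barrier came out 4.3 kcal/mol too high. The balance of the step is a -35.5 kcal/mol reaction energy from start to end of the path. The path was followed from one starting conformer. The potential stands in for ωB97M-V with def2-TZVPD.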